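A: The first thought came at one glance at this step: `C[C@@H:7]([CH:9]=O)[C@H:8](N)[CH2:6]N>>C[C@H:7]([CH2:6]N)[C@@H:8](N)[CH:9]=O`. The forecaster thought of an exchange. C9 and C6 would trade places over the link between C7 and C8.

B: Read the structures for me before we go on. What sits where?

A: In the reactant, C7 carries the methyl group and the formyl carbon C9, and C8 carries an amino group and the aminomethyl carbon C6. In the product, C7 carries the methyl group and C6, and C8 carries the amino group and C9. C7 and C8 stay joined on both sides.

B: So which bonds change?

A: C8-C9 forms and C7-C6 forms, while C8-C6 breaks and C7-C9 breaks. The reacting atoms form a ring of four atoms at the transition state.

B: What did the forecaster make of the cost of that?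

A: It reasoned that two strong carbon-carbon bonds would have to be partly broken at once. It expected the new bonds to be only partly formed at that moment. The forecaster thought the amino group and the methyl group could give slight help, but it judged that help too weak to make the step easy.

B: And the lengths of the two new bonds?

A: The forecaster argued that the formyl carbon could lean over the link and let its pi system mix in. It expected that carbon to bridge more tightly than the saturated aminomethyl carbon. C7-C6 should then be a bit longer than C8-C9.

B: And the overall look of the transition state?

A: The forecaster pictured a step that would be symmetric along the reaction coordinate. It concluded that the transition state should be central.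

B: Now the calculation. Where do we count from?

A: For the energies, barriers are counted from the minimum at the reactant end of the path; unless something else is named they are given in electronic energy, in the gas phase, at ωB97M-V/def2-TZVP//B3LYP-D3(BJ)/def2-SVP.

B: How do the two ends of the path compare?

A: The calculation has a reaction energy of -3.3 kcal/mol in electronic energy between the minima at the two ends of the path at ωB97M-V/def2-TZVP//B3LYP-D3(BJ)/def2-SVP in the gas phase.

B: And the climb?

A: The path carries a barrier of 98.7 kcal/mol in electronic energy above the minimum at the reactant end of the path at ωB97M-V/def2-TZVP//B3LYP-D3(BJ)/def2-SVP in the gas phase. The blind forecast of 62.0 kcal/mol for the barrier in electronic energy above the minimum at the reactant end of the path at ωB97M-V/def2-TZVP//B3LYP-D3(BJ)/def2-SVP in the gas phase was 36.7 kcal/mol too low.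

B: On to the geometry. What about C8-C9?

A: The product end of the path has a C8-C9 distance of 1.52 Å at the product end of the path, and the transition state has a C8-C9 distance of 1.64 Å at the transition state. The forecast of 2.02 Å for C8-C9 was 0.38 Å too long.

B: And the other new bond, C7-C6?

A: Here the product end has a C7-C6 distance of 1.55 Å at the product end of the path, and the transition state has a C7-C6 distance of 2.33 Å at the transition state. The forecast of 2.12 Å for C7-C6 was 0.21 Å too short.

B: What of the two bonds that break?

A: One reactant value is a C8-C6 distance of 1.55 Å at the reactant end of the path, set against a C8-C6 distance of 2.31 Å at the transition state. The other is a C7-C9 distance of 1.52 Å at the reactant end of the path, set against a C7-C9 distance of 1.51 Å at the transition state.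

B: How far has each bond come in terms of bonding?

A: For this question, charges are IAO charges and bond orders are Wiberg bond orders in the IAO basis, at B3LYP-D3(BJ)/def2-SVP. The new bonds carry a bond order of 0.70 for C8-C9 at the transition state and a bond order of 0.26 for C7-C6. The old bonds carry a bond order of 0.27 for C8-C6 and a bond order of 0.91 for C7-C9.

B: And as a share of the whole change?

A: C8-C9 stands at 72% of its change in bond order, and C7-C6 stands at 27% of its change in bond order. C8-C6 stands at 72% of its change in bond order, and C7-C9 stands at 8% of its change in bond order. On average the four forming and breaking bonds stand at 45% of their change in bond order.

B: So what kind of transition state is this?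

A: The blind forecast that the transition state would be central holds: this is a central transition state.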